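How far along its path does the saddle point of the step `C[C:6]#[N+:2][S-:5].COC(=O)[C:7](SC)=[CH2:9]>>COC(=O)[C@@:7]1(SC)[S:5][N:2]=[C:6](C)[CH2:9]1` lie, and where does that stand among the steps of its class?

C6-C9 and S5-C7 are the two bonds to be made. No bond is broken outright. C6-N2 drops from a triple to a double bond, and C9-C7 drops to a single bond.

As drawn, from left to right, this step is a 1,3-dipolar cycloaddition of a nitrile sulfide to an alkene.

The nitrile sulfide is `C[C:6]#[N+:2][S-:5]`. A methyl group sits on C6, and C6 is triple-bonded to N2. N2 carries a formal positive charge and stands between C6 and S5, the terminal atom, which carries a formal negative charge. The two atoms that take up new bonds are therefore C6 and S5, the two ends of this three-atom chain.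

The alkene is `COC(=O)[C:7](SC)=[CH2:9]`. Its two reacting atoms are very different as drawn. C9 is a methylene end, with two hydrogens and no other group. C7 bears no hydrogen and carries both substituents of the alkene: a methylthio group, bound through its sulfur, and a methyl ester group, bound through its carbonyl carbon.

The orientation of the partners can be read from the labels. S5 ends up on C7, the carbon with the two substituents, and C6 ends up on C9, the methylene end.

The product is `COC(=O)[C@@:7]1(SC)[S:5][N:2]=[C:6](C)[CH2:9]1`. It holds a five-membered ring of three carbons, one nitrogen and one sulfur. Going round this ring from C7, one meets S5, N2, C6 and C9, and then C7 again. The sulfur-nitrogen bond of the nitrile sulfide stays a single bond in the ring, and the formal charges on N2 and S5 are gone. C6 keeps its methyl group and is now double-bonded to N2. C9 is a ring methylene between C6 and C7. C7 now has four non-hydrogen neighbours: S5, C9, the sulfur of the methylthio group and the carbonyl carbon of the ester group. It thus bears two sulfur atoms and is drawn as a stereocentre with one defined configuration.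

Energies are electronic, at B3LYP-D3(BJ)/def2-SVP in the gas phase, counted from the complex of the two partners; how far a bond has come means the share made of its change in Wiberg bond order between the path's two ends. The step has a barrier of 7.1 kcal/mol and a reaction energy of -32.2 kcal/mol. The saddle point in numbers: C6-C9 2.18 Å (bond order 0.30) and S5-C7 3.07 Å (bond order 0.14). 23%: so far, on the mean, the two forming bonds have come at the saddle point; over 410 steps of the class, computed alike, the median is 27%, and the middle eight tenths run from 22% to 32%: this step lies at the lower edge of that span, within a point of its end. Of these steps the half with a reaction energy of -33.6 kcal/mol or under has its saddle points at a median of 26%, the other half at 29%: in this class the bonds have come less far at the saddle points of the more downhill steps; this step is of the less downhill half. Three classes computed alike, in the order of their median reaction energies, each with that median and with the median of how far the bonds have come at its saddle points: this step's class, 410 steps: -33.6 kcal/mol, 27%; a [2+2] cycloaddition of a ketene with a carbonyl compound to a beta-lactone, 342 steps: -30.7 kcal/mol, 34%; a [2+2] cycloreversion of a cyclobutanone to a ketene and an alkene, 32 steps: +22.7 kcal/mol, 52%. On a next step of this step's class allow for 5 points to either side of the class's median: eight of ten or more of its steps lie within that; less far the more downhill that next step is. For steps of this kind the more reliable ωB97M-V/def2-TZVP puts the reaction energy about 10 kcal/mol lower than B3LYP-D3(BJ)/def2-SVP does, which would make it about -42 kcal/mol for this step. ωB97M-V/def2-TZVP also gives this step a barrier of 11.7 kcal/mol. At ωB97M-V/def2-TZVP the median reaction energy for this step's class would be about -44 kcal/mol in place of -33.6 kcal/mol.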